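Question: which bonds have to be made and broken in the step `N#CC[C:3]#[N+:8][S-:9].O=C/[CH:7]=[CH:6]/c1ccco1>>N#CC[C:3]1=[N:8][S:9][C@@H:6](c2ccco2)[C@@H:7]1C=O`, what does each side consist of, and how is the reaction energy of this step corrected?

The step drawn here, read from left to right, is a 1,3-dipolar cycloaddition of a nitrile sulfide to an alkene.

Two bonds have to be made, C3-C7 and S9-C6, and the drawing shows no atom leaving. Two bonds lose order instead of being severed: the C3-N8 triple bond drops to a double bond, and the C7-C6 double bond drops to a single bond.

The left side holds two molecules. The first is the nitrile sulfide, a three-atom unit of C3, N8 and S9 with a formal positive charge on N8 and a formal negative charge on S9. Its carbon end, C3, carries a cyanomethyl group, and the cyano group of that substituent takes no part in the bond changes as drawn. The second molecule is an unsaturated aldehyde with a trans double bond between C7 and C6. The aldehyde group stands on C7, and C6 bears a furan ring, attached through a ring carbon next to the ring oxygen.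

The right side holds one neutral molecule with no formal charges, built around a new five-membered ring that contains one nitrogen and one sulfur. Each end of the three-atom unit has joined one alkene carbon: the carbon end has joined the aldehyde-bearing C7, and the sulfur end has joined the furan-bearing C6. C6 and C7 each keep one hydrogen and are drawn as stereocentres with defined configurations.

Geometries, harmonic frequencies and energies are all computed at B3LYP-D3(BJ)/def2-SVP in the gas phase; in this class two molecules become one; both reaction energies are differences between the separate, relaxed molecules of the two sides, product side less reactant side; 298.15 K, every species an ideal gas at 1 atm.

The electronic reaction energy of this step, -40.6 kcal/mol, becomes -23.6 kcal/mol in free energy: the correction amounts to +17.0 kcal/mol.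

+14.9 kcal/mol is the entropy term by itself: two freely moving molecules have become one, which trades translation and rotation for vibration; the rest of the correction, +2.1 kcal/mol, is zero-point energy and thermal enthalpy.

Across all classes, over 22,021 computed steps in which two molecules become one (none larger than 28 non-hydrogen atoms), the corrections have their median at +18.1 kcal/mol; +16.1 kcal/mol to +19.7 kcal/mol holds four in five; so a step of no known class is estimated by its electronic reaction energy plus 18.1 kcal/mol, with 2.0 kcal/mol as the margin. That count is mostly of cycloadditions, though, and a whole class of any kind can lie outside its margin, often at about 15 kcal/mol.

Within the class, over 792 counted steps, the correction has its median at +17.5 kcal/mol; +16.2 kcal/mol to +18.8 kcal/mol holds four of five; this step's own correction lies inside that range.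

For a further step of the class: add 17.5 kcal/mol to its electronic reaction energy to obtain the one in free energy; margin 1.3 kcal/mol, as far as that range reaches from the median; what the margin covers is the correction's spread, not the error of a reaction energy.

The coarser rule, worked on this step, gives -22.5 kcal/mol where the calculation has -23.6 kcal/mol: 1.1 kcal/mol apart, inside the coarser rule's margin of 2.0 kcal/mol.

By the class's rule the estimate is -40.6 kcal/mol plus 17.5 kcal/mol, or -23.1 kcal/mol: a gap of 0.5 kcal/mol to the computed -23.6 kcal/mol, inside that rule's margin of 1.3 kcal/mol; here the class's rule comes nearer. This step's electronic reaction energy is better taken from ωB97M-V/def2-TZVP, which on the same geometries gives -50.8 kcal/mol.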